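Read the reactant `[H]/[O+]=[C-:1]/[C:4](=[C:3]=[O:2])[CH3:8]` as drawn. C4 sits in the middle and carries three things: the methyl carbon C8, the ketene unit made of C3 and O2, and the carbon C1, which is drawn with a negative formal charge next to a protonated, positively charged oxygen. The product `O[C:1]#[C:4][C:3](=[O:2])[CH3:8]` holds the same atoms, with the methyl group on the neighbouring carbon. Two bonds have to change as drawn: C8-C3 forms and C8-C4 breaks. In the drawings, C1-C4 is single in the reactant and triple in the product, and C3-C4 drops to a single bond, as does the bond from C1 to its oxygen. C8, C3 and C4 make up a ring of three atoms at the saddle point, so this is a methyl shift between neighbouring carbons within one molecule.

What would one expect from the structures alone? The forecaster pictured the methyl carbon bridging C3 and C4 in a three-membered arrangement. It reasoned that a bridging methyl group should cost more than a bridging hydrogen, but that the lone pair on C1 and the electrophilic character of C3 would bring that cost down. The forecaster held that the product should be much more stable than the reactant, so it expected a saddle point close to the reactant in shape. The old bond was expected to be stretched only somewhat, and the new bond was expected to be still long. The forecaster judged that the breaking bond would have lost a greater share of its bond order than the forming bond would have won.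

Now the geometry of the three-membered ring. The calculation gives lengths of 1.90 Å for C8-C3 and 2.00 Å for C8-C4 at the transition state. For the new bond, the forecast of 2.05 Å for C8-C3 came out 0.15 Å too long, which counts as a hit. For the old bond, the forecast of 1.80 Å for C8-C4 came out 0.20 Å too short.

How far has each bond come? A word on the measures: the charges are IAO charges and the bond orders are of Wiberg's kind, in the IAO basis, at B3LYP-D3(BJ)/def2-SVP on the data set's geometries. The calculation finds C8-C3 with a bond order of 0.46 at the transition state and C8-C4 with a bond order of 0.38. Counted as shares, C8-C3 has made 45% of its change in bond order, and C8-C4 has made 61% of its change in bond order. The blind forecast that C8-C4 would be further along than C8-C3 at the transition state has the numbers leaning in its favour: they put C8-C4 ahead, though not by enough on every measure for a firm call. The bonds around the ring have shifted as well, and the calculation gives C1-C4 with a bond order of 1.76 at the transition state and C3-C4 with a bond order of 1.46. As to where the saddle point stands between the two sides, the two forming and breaking bonds have made 53% of their change in bond order on average, and this is a central transition state.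

What does the methyl carbon look like while it is held between its two partners? The calculation puts -0.41 e on C8 at the transition state, next to 0.41 e on C3.

That leaves the energies. For all of them, the level is B3LYP-D3/TZVP in the gas phase and the energies are given in electronic energy, unless something else is named; a barrier is counted from the reactant as the data set optimised it on its own. The energies are the RGD1 data set's own, at B3LYP-D3/TZVP; the set assigned the saddle point to this reaction with a trained classifier and reports no path followed from it at a DFT level; bond orders and charges are ours, at B3LYP-D3(BJ)/def2-SVP on the data set's geometries. The calculation gives a barrier of 40.9 kcal/mol in electronic energy at B3LYP-D3/TZVP in the gas phase (above the reactant as the data set optimised it on its own). On the height of the climb, the blind forecast of 20.0 kcal/mol for the barrier in electronic energy at B3LYP-D3/TZVP in the gas phase (above the reactant as the data set optimised it on its own) came out 20.9 kcal/mol too low. Comparing the two sides, the calculation gives a reaction energy of -10.9 kcal/mol in electronic energy at B3LYP-D3/TZVP in the gas phase (between the molecules of the two sides, each as the data set optimised it on its own). For the way back, from the alkynyl ketone to the ketene, the calculation gives a 51.9 kcal/mol reverse barrier in electronic energy at B3LYP-D3/TZVP in the gas phase (above the product as the data set optimised it on its own).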